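What can be trusted before any calculation is what the drawing shows in `CO[C:3]1=[C:7](C2OCCO2)[CH2:8][S:6](=O)(=O)[CH2:2]1>>CO[C:3]([C:7](C1OCCO1)=[CH2:8])=[CH2:2].O=[S:6]=O`. C3 carries a methoxy group and C7 a dioxolane ring. C2 and C8 are methylene carbons, each bonded to S6, and S6 bears two oxygens. The sulfur-bearing ring has five atoms.

As drawn, from left to right, this step is a cheletropic loss of sulfur dioxide from a 3-sulfolene to a diene.

Which bonds have to change? C8-S6 and C2-S6 break. C8-C7 and C3-C2 each rise to a double bond, and C7-C3 drops to a single bond.

What might the two groups do to all this? The forecaster judged that groups on C3 and C7 should influence the step only mildly. It expected the methoxy group to lower the barrier a little. The forecaster pictured the two carbon-sulfur bonds breaking in one motion. The forecaster reasoned that trading those bonds for two carbon-carbon pi bonds should cost electronic energy. It guessed a definite height for the barrier and an endothermic electronic reaction energy.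

A sceptic wants the convention settled before any figure appears. What follows is electronic energy at ωB97M-V/def2-TZVP on geometries from B3LYP-D3(BJ)/def2-SVP in the gas phase wherever nothing else is named, with each barrier counted from the reactant at its lowest located minimum. So how high is the saddle point? The calculation finds a 32.1 kcal/mol barrier in electronic energy above the reactant at its lowest located minimum at ωB97M-V/def2-TZVP//B3LYP-D3(BJ)/def2-SVP in the gas phase. The blind forecast of 35.0 kcal/mol for the barrier in electronic energy above the reactant at its lowest located minimum at ωB97M-V/def2-TZVP//B3LYP-D3(BJ)/def2-SVP in the gas phase was 2.9 kcal/mol too high.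

Is that the one figure to quote? Zero-point energy is the vibrational energy a molecule retains even in its lowest state. Including it, the calculation arrives at a 30.7 kcal/mol barrier in electronic energy with zero-point energy above the reactant at its lowest located minimum at ωB97M-V/def2-TZVP//B3LYP-D3(BJ)/def2-SVP in the gas phase. What about heat? Enthalpy brings a 30.5 kcal/mol barrier in enthalpy above the reactant at its lowest located minimum at ωB97M-V/def2-TZVP//B3LYP-D3(BJ)/def2-SVP in the gas phase. And what does free energy say? It comes to a 31.6 kcal/mol barrier in free energy (harmonic, 1 atm) above the reactant at its lowest located minimum at ωB97M-V/def2-TZVP//B3LYP-D3(BJ)/def2-SVP in the gas phase. How much hangs on the low modes? Handling them differently yields a 31.0 kcal/mol barrier in free energy (low modes after Grimme, 1 atm) above the reactant at its lowest located minimum at ωB97M-V/def2-TZVP//B3LYP-D3(BJ)/def2-SVP in the gas phase. Does the standard state matter? One route yields a 31.6 kcal/mol barrier in free energy (harmonic, 1 M) above the reactant at its lowest located minimum at ωB97M-V/def2-TZVP//B3LYP-D3(BJ)/def2-SVP in the gas phase. The other route yields a 31.0 kcal/mol barrier in free energy (low modes after Grimme, 1 M) above the reactant at its lowest located minimum at ωB97M-V/def2-TZVP//B3LYP-D3(BJ)/def2-SVP in the gas phase.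

Finally, where does the step lead? The path ends with a reaction energy in electronic energy between the minima at the two ends of the path at ωB97M-V/def2-TZVP//B3LYP-D3(BJ)/def2-SVP in the gas phase that comes to 7.4 kcal/mol. The geometry method reports a reaction energy in electronic energy between the minima at the two ends of the path at B3LYP-D3(BJ)/def2-SVP in the gas phase that comes to -5.5 kcal/mol. Then comes a reaction energy in electronic energy between the separate, relaxed molecules of the two sides at ωB97M-V/def2-TZVP//B3LYP-D3(BJ)/def2-SVP in the gas phase that comes to 15.7 kcal/mol. The blind forecast of 13.0 kcal/mol for the reaction energy in electronic energy between the separate, relaxed molecules of the two sides at ωB97M-V/def2-TZVP//B3LYP-D3(BJ)/def2-SVP in the gas phase was 2.7 kcal/mol too low.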